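`CC[B:3](CC)[CH2:1]/[CH:5]=[CH:4]/Br`

B3-C4 forms. B3-C1 breaks. The reaction as drawn is `CC[B:3](CC)[CH2:1]/[CH:5]=[CH:4]/Br>>CC[B:3](CC)[C@@H:4](Br)[CH:5]=[CH2:1]`. The reactant `CC[B:3](CC)[CH2:1]/[CH:5]=[CH:4]/Br` is a neutral triorganoborane: the boron atom B3 carries two ethyl groups and the methylene carbon C1. C1 is bonded in turn to C5, and C5 is joined by a double bond to C4, the alkene carbon that bears the bromine. That double bond is drawn trans, with C1 and the bromine on opposite sides of it. The product `[CH2:1]=[CH:5][C@H:4](Br)[B:3](CC)CC` is an isomer of the reactant. Its boron atom again carries the two ethyl groups, and the remaining carbon substituent on boron is now C4. The step drawn here, read from left to right, is a 1,3-borotropic shift of an allylboron compound.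

The three carbons C1, C5 and C4 form a chain, with C5 in the middle on both sides of the arrow. The boron stands on C1 at the left of the arrow and on C4 at the right, so it passes from one end of the chain to the other. The ethyl groups on boron stay in place as drawn. Two carbon-carbon bonds change with the shift of the boron. C1-C5 rises to a double bond, and C5-C4 drops to a single bond. The substituents at the reacting atoms are easily listed. In the reactant, C1 bears two hydrogens beside its bonds to boron and to C5. C5 bears one hydrogen. C4 bears one hydrogen and the bromine, so the carbon that receives the boron is the one carbon of the chain with a halogen on it. In the product, C1 is a terminal methylene carbon with its two hydrogens, and C5 and C1 make up a vinyl group on C4. The bromine stays on C4, which therefore holds boron and bromine at once. C4 now has four different substituents: hydrogen, bromine, the boron atom and the vinyl group. It is a stereocentre, and the product is drawn with one defined configuration there.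

A bond's progress is the share made of its change in Wiberg bond order from end to end of the path; the energies, electronic, in the gas phase, at B3LYP-D3(BJ)/def2-SVP, count from the minimum at the reactant end of the path. The step has a barrier of 14.6 kcal/mol and a reaction energy of -2.2 kcal/mol. The saddle point has B3-C4 at 1.76 Å (bond order 0.64) and B3-C1 at 1.88 Å (bond order 0.54). The 155 steps of its class, computed alike, have a median of 54% for how far the two forming and breaking bonds have come at the saddle point, and eight of ten lie between 50% and 59%; here it is 55% on the mean: this step lies inside that span. These steps split at their median reaction energy, +4.5 kcal/mol: the less uphill half has its saddle points at a median of 53%, the other half at 54%: within a point of each other: in this class the two halves do not part; this step is of the less uphill half. Its class beside two others computed alike, in the order of their median reaction energies; each gives that median and the median of how far the bonds have come at the saddle points: 207 steps of the kind an addition of a singlet carbene to an alkyne (a cyclopropene forms): -55.8 kcal/mol, 27%; 44 steps of the kind an uncatalysed four-centre hydrosilylation of carbon dioxide: -12.1 kcal/mol, 49%; this step's own class, 155 steps: +4.5 kcal/mol, 54%. Within 5 points of the median of this step's class: there lie eight of ten or more of its steps, and so much a next step of the class has to allow for.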